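`Br[C:6]#[N+:2][O-:7].CC/[CH:8]=[CH:1]/[N+](=O)[O-]>>CC[C@@H:8]1[C:6](Br)=[N:2][O:7][C@H:1]1[N+](=O)[O-]`

`Br[C:6]#[N+:2][O-:7].O=[N+]([O-])/[CH:1]=[CH:8]/C1CC1>>O=[N+]([O-])[C@H:1]1[O:7][N:2]=[C:6](Br)[C@@H:8]1C1CC1`

Each of the two reactions drawn here, read from left to right, is a 1,3-dipolar cycloaddition of a nitrile oxide to an alkene.

The single change between the two drawings is the group on C8: an ethyl group in the ethyl member, a cyclopropyl group, a ring of three carbons, in the cyclopropyl member. Everything else is shared. The nitrile oxide is the same molecule in both: C6 carries the bromine and is triple-bonded to N2, N2 has a positive formal charge, and O7, bonded to N2, has a negative one. Its partner is an alkene, drawn trans across the C8-C1 double bond, with a nitro group on C1 and the changed group on C8. Two new bonds form: C6-C8 and O7-C1. C8-C1 drops to a single bond, and C6-N2 is drawn triple on the left of the arrow and double on the right. The changed group sits directly on a reacting atom: C8 is one end of the new bond C6-C8. Each product is a ring of five atoms, running C1, O7, N2, C6, C8 and back to C1. In that ring C6 keeps the bromine, C1 the nitro group and C8 the ethyl or cyclopropyl group, and C1 and C8 are stereocentres, each with one hydrogen.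

The energies in both media rest on the geometries optimised in the gas phase; the zero of both barriers is the separated molecules; gaps of 1.0 kcal/mol or less are left uncalled; every barrier below is an electronic energy at B3LYP-D3(BJ)/def2-SVP.

The ethyl member's barrier stands at 5.5 kcal/mol and the cyclopropyl member's at 6.7 kcal/mol in the gas phase: the ethyl member has the lower barrier, by 1.2 kcal/mol.

The barriers in a conductor-like polarizable continuum model of toluene are 6.3 kcal/mol for the ethyl member and 7.8 kcal/mol for the cyclopropyl member: the two lie 1.5 kcal/mol apart, and the ethyl member has the lower barrier.

The change from the gas phase to the conductor-like model of toluene moves the ethyl member's barrier by +0.8 kcal/mol and the cyclopropyl member's by +1.1 kcal/mol; with its sign, as the cyclopropyl member's barrier less the ethyl member's, the gap reads +1.2 kcal/mol and then +1.5 kcal/mol: a move of 0.3 kcal/mol.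

Over 781 counted pairs, made of 884 reactions of this class, a single barrier moves by a median of 0.9 kcal/mol, the gap of a pair by a median of 0.2 kcal/mol, signs left aside; eight of ten gaps stay within 0.4 kcal/mol; of the 445 pairs whose gap is called in the gas phase, the order in the conductor-like model of toluene is the same in 420, the reverse in none and too close to call in 25; the count takes in this pair too.

As for a further pair of this class, the estimate of the gap in the conductor-like model of toluene is the gap in the gas phase, to within 0.4 kcal/mol in eight cases of ten; against a gap's 0.2 kcal/mol, a barrier's own median move is 0.9 kcal/mol: twice as much or more; none of these numbers says how accurate the continuum model is.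

Worked on this pair: a move of 0.3 kcal/mol, within the allowance of 0.4 kcal/mol; the pair's order holds: the ethyl member has the lower barrier in the gas phase and in the conductor-like model of toluene.

How often such an estimate holds was counted on some computed cases of the class; for further cases it may hold less often.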